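`C[O:2][CH2:5][CH:9](C)C`

What has to change for this step to happen? C5-H5 breaks and C5-C9 breaks, while C9-H5 forms. The reaction as drawn is `C[O:2][CH2:5][CH:9](C)C>>C[O+:2]=[CH-:5].C[CH2:9]C`. In the reactant `C[O:2][CH2:5][CH:9](C)C`, C5 is bonded to O2, to H5 and to C9, and C9 bears two methyl groups. H5 leaves C5 and ends on its neighbour C9, and the two carbons part. The products are `C[CH2:9]C` and `[CH-:5]=[O+:2]C`, in which C5 is drawn with a formal negative charge and O2 with a formal positive one; O2-C5 rises to a double bond. At the saddle point C5, H5 and C9 form a ring of three atoms, and O2 stands outside it.

Which geometries carry the energies? The saddle point and the minima on both sides of it were optimised at B3LYP-D3(BJ)/def2-SVP in the gas phase; every other level is a single point on those structures. A word on the convention is needed here: unless something else is named, an energy here is an electronic energy at B3LYP-D3(BJ)/def2-SVP in the gas phase, and a barrier is counted from the minimum at the reactant end of the path.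

How firmly does a barrier for this step depend on the level named with it? What does the dispersion term alone do, and what does a change of both functional and basis set do?

Take the dispersion term to begin with: at B3LYP-D3(BJ)/def2-SVP, in electronic energy, the D3(BJ) dispersion term moves the barrier, counted from the minimum at the reactant end of the path, by 0.2 kcal/mol, which counts as about the same.

Then comes the remaining level: set against B3LYP-D3(BJ)/def2-SVP, ωB97M-V/def2-TZVP//B3LYP-D3(BJ)/def2-SVP raises the barrier, counted from the minimum at the reactant end of the path, by 5.0 kcal/mol, both in electronic energy in the gas phase.

With the shifts known, how high is the barrier itself at each of the three levels? The answer of the calculations is that on the geometries optimised at B3LYP-D3(BJ)/def2-SVP, the saddle point's and those of the minima on both sides, the barrier in electronic energy above the minimum at the reactant end of the path in the gas phase comes to 81.2 kcal/mol at B3LYP-D3(BJ)/def2-SVP, 81.1 kcal/mol at B3LYP/def2-SVP and 86.2 kcal/mol at ωB97M-V/def2-TZVP.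

What lies at the product end of the path? Here the geometry's own level yields a reaction energy of 68.1 kcal/mol in electronic energy between the minima at the two ends of the path at B3LYP-D3(BJ)/def2-SVP in the gas phase. Leaving out the dispersion term, one has a reaction energy of 66.4 kcal/mol in electronic energy between the minima at the two ends of the path at B3LYP/def2-SVP//B3LYP-D3(BJ)/def2-SVP in the gas phase. The single points at the third level come to a reaction energy of 66.2 kcal/mol in electronic energy between the minima at the two ends of the path at ωB97M-V/def2-TZVP//B3LYP-D3(BJ)/def2-SVP in the gas phase.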